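In `N#C[C@H:2]1[C:3](=O)[CH:6]=[C:9]1c1ccccn1>>N#C/[CH:2]=[C:9](\c1ccccn1)[CH:6]=[C:3]=O`, the left side carries a cyano group on C2 and a pyridine ring on C9, and that ring is joined to C9 through the carbon next to its nitrogen. C2 also holds one hydrogen and is a stereocentre as drawn. C6 holds one hydrogen, and C3 bears the carbonyl oxygen. The reactant has a four-membered carbon ring made of C2, C3, C6 and C9, in which C6 and C9 share the double bond. The carbonyl carbon C3 thus has the cyano-bearing C2 on one side and the hydrogen-bearing C6 on the other, while the pyridine-bearing C9 stands opposite C3 in the ring. As drawn, from left to right, this step is an electrocyclic ring opening of a cyclobutenone to a vinylketene.

One bond breaks: C3-C2, the ring bond between the carbonyl carbon and the carbon with the cyano group. No new bond between two separate atoms appears in the drawing, so the ring is lost and an open chain remains, running from C2 through C9 and C6 to C3 and ending at the oxygen. The three other changes are changes of order. C3-C6 rises to a double bond, so that C3 carries two double bonds, one to C6 and one to its oxygen. C9-C2 rises to a double bond, and C6-C9 drops to a single bond. In the product, C2 is a stereocentre no longer, and the configuration is drawn at its double bond instead. The cyano group stays on C2 and the pyridine ring stays on C9, which now stands inside the chain, bonded to C2 and C6. Both groups are drawn alike on the two sides of the arrow: the carbon-nitrogen triple bond and the pyridine ring are untouched. No hydrogen moves, and the product is an isomer of the reactant.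

Energies are electronic, at B3LYP-D3(BJ)/def2-SVP in the gas phase, counted from the minimum at the reactant end of the path; how far a bond has come means the share made of its change in Wiberg bond order between the path's two ends. 17.0 kcal/mol up to the saddle point, -7.2 kcal/mol from end to end of the path. The saddle point in numbers: C3-C2 2.13 Å (bond order 0.39). The breaking bond has come 58% of its way at the saddle point; the 632 steps of its class computed alike show a median of 59%, eight of ten between 56% and 63%: this step lies inside that span. Of these steps the half with a reaction energy of -1.5 kcal/mol or under has its saddle points at a median of 58%, the other half at 60%: in this class the bonds have come less far at the saddle points of the steps with the lower reaction energies; this step is of the half with the lower reaction energies. Three classes, computed alike and ordered by their median reaction energies, each with that median and, behind it, the median of how far the bonds have come at its saddle points: an addition of a singlet carbene to an alkyne (a cyclopropene forms), 45 steps: -66.8 kcal/mol, 26%; a transfer of two hydrogens from formic acid to an imine, drawn as one step, 37 steps: -17.3 kcal/mol, 50%; this step's class, 632 steps: -1.5 kcal/mol, 59%. Within 4 points of the median of this step's class: there lie eight of ten or more of its steps, and so much a next step of the class has to allow for; less far the lower that next step's reaction energy.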